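`CO[C:3]1=[C:2](C=O)[C@H:9]2CC[C@@H:6]1[C:7]2=[O:1]>>CO[C:3]1=[CH:6]CC[CH:9]=[C:2]1C=O.[C-:7]#[O+:1]`

`CO[C:3]1=[C:2](N(C)C(C)=O)[C@H:9]2CC[C@@H:6]1[C:7]2=[O:1]>>CO[C:3]1=[CH:6]CC[CH:9]=[C:2]1N(C)C(C)=O.[C-:7]#[O+:1]`

The two reactions shown share their class: either one, taken from left to right as drawn, is a cheletropic loss of carbon monoxide from a cyclic ketone to a diene.

The formyl member and the acetyl(methyl)amino member share one skeleton and one set of bond changes. The left-hand side of each is a single molecule: a six-membered carbon ring spanned by a one-carbon carbonyl bridge, with a methoxy group on one alkene carbon and the varied group on the other. The bridgeheads are C6 and C9, the carbonyl carbon is C7 with its oxygen O1, and the ring double bond is C2-C3, with the methoxy group on C3. The right-hand side of each holds two molecules: a six-membered ring with two carbon-carbon double bonds, and carbon monoxide. The bonds C9-C7 and C6-C7 are gone, and C7 with O1 is the carbon monoxide. C2-C3 drops to a single bond. C9-C2 rises to a double bond, and C3-C6 rises to a double bond. C7-O1, double on the left-hand side, is drawn triple on the right-hand side, with a formal negative charge on C7 and a formal positive charge on O1.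

The one group that is changed stands on C2: a formyl group, bonded through its carbon, in the formyl member, and an acetyl(methyl)amino group, bonded through its nitrogen, in the acetyl(methyl)amino member. C2 is itself an atom whose bonds change. On the left-hand side it is the alkene carbon next to bridgehead C9; on the right-hand side it is an inner carbon of the diene, double-bonded to C9 and single-bonded to C3.

Lower means more negative or less positive, and a lower member is named only where the two differ by more than 1.0 kcal/mol; a reaction energy is, for both members, the difference between the separate, relaxed molecules of the two sides, left-hand side subtracted from right-hand side; the four numbers rest on the structures optimised at B3LYP-D3(BJ)/def2-SVP; neither the kind of energy nor the medium changes: each number is an electronic reaction energy in the gas phase.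

For the reaction energy at B3LYP/def2-SVP the calculation returns 8.3 kcal/mol for the formyl member and 3.9 kcal/mol for the acetyl(methyl)amino member; the two differ by 4.4 kcal/mol, with the acetyl(methyl)amino member the lower.

The formyl member's reaction energy at B3LYP-D3(BJ)/def2-SVP amounts to 12.8 kcal/mol, the acetyl(methyl)amino member's to 7.4 kcal/mol: the acetyl(methyl)amino member is lower in reaction energy by 5.4 kcal/mol.

The difference, the acetyl(methyl)amino member's reaction energy less the formyl member's, is itself a reaction energy: that of a formal exchange, the acetyl(methyl)amino member's reaction run forwards and the formyl member's run backwards.

Putting B3LYP-D3(BJ)/def2-SVP in place of B3LYP/def2-SVP shifts the formyl member's reaction energy by +4.5 kcal/mol and the acetyl(methyl)amino member's by +3.5 kcal/mol; the difference was -4.4 kcal/mol and becomes -5.4 kcal/mol: a change of 1.0 kcal/mol.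

For this class the count runs over 320 pairs, which draw on 264 reactions: a reaction energy shifts by 3.9 kcal/mol in the median, a difference by 0.2 kcal/mol (sizes only); eight in ten differences change by 0.4 kcal/mol at most; a lower member can be named at B3LYP/def2-SVP in 192 pairs: at B3LYP-D3(BJ)/def2-SVP the same member is lower in 178, the other in none, and the call is too close in 14; this pair is one of the pairs counted for the class.

If a further pair from the class is to be judged, the difference at B3LYP-D3(BJ)/def2-SVP can be put equal to the one at B3LYP/def2-SVP, a rule that is off by 0.4 kcal/mol or less eight times out of ten; of the 192 ranked pairs the ranking survives in 178; single reaction energies are shifted at least twice as much, 3.9 kcal/mol against 0.2 kcal/mol in the median; the accuracy of either level is not what these counts test.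

For this pair the rule is off by 1.0 kcal/mol, a miss outside the 0.4 kcal/mol that covers eight pairs in ten; at B3LYP/def2-SVP as at B3LYP-D3(BJ)/def2-SVP, the lower reaction energy belongs to the acetyl(methyl)amino member.

How often such an estimate holds was counted on some computed cases of the class; for further cases it may hold less often.

The reaction energies are better taken from ωB97M-V/def2-TZVP, which on the same geometries gives +7.5 kcal/mol for the formyl member and +3.8 kcal/mol for the acetyl(methyl)amino member.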